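Student: How high is the barrier when the ethyl group in `CCC(N)(O)CC=O` shifts over to the aldehyde carbon, and what does the saddle point look like?

Tutor: Let us begin with somebody who saw only the structures. The forecaster thought at once of an alkyl group handed from one carbon to another within a single molecule. The forecaster reasoned that the migrating carbon is saturated and has no orbital to support a bridging arrangement. It reasoned that this carbon would take on carbanion character while only weakly bound at both sides. The forecaster argued that the amino group should push electrons toward the departing carbon, and that the proton transfer should ease the charge building on the aldehyde oxygen. Even with that help, the forecaster expected a costly shift in spite of a strong driving force toward the amide. The new carbon-carbon bond was expected to be long at the saddle point, since the forecaster pictured the alkyl group as partially bonded at both sides. The proton was expected to be stretched away from its oxygen and shared between the two oxygens. The forecaster judged that breaking and forming would stand at comparable stages, and it concluded that the transition state should be central.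

Now read the drawn structures yourself. The whole change is `C[CH2:1][C:3](N)(C[CH:5]=[O:6])[OH:8]>>C[CH2:1][CH:5](C[C:3](N)=[O:8])[OH:6]`, and the product is `C[CH2:1][CH:5]([OH:6])C[C:3](N)=[O:8]`. C1 is the methylene carbon of the ethyl group. C1-C3 breaks and C5-C1 forms. The hydroxyl hydrogen changes its oxygen: O8-H8 breaks and O6-H8 forms. C5-O6 drops to a single bond, and C3-O8 rises to a double bond. The reacting atoms form a ring of six at the transition state.

What does the geometry of that ring look like? The calculation gives lengths of 2.32 Å for C1-C3 and 1.02 Å for O8-H8 and 2.23 Å for C5-C1 and 1.63 Å for O6-H8 at the transition state.

To judge how much each bond has changed we need a yardstick: the charges are IAO charges and the bond orders are of Wiberg's kind, in the IAO basis, at B3LYP-D3(BJ)/def2-SVP on the data set's geometries. For the two carbon-carbon bonds the calculation finds that C1-C3 has made 68% of its change in bond order at the transition state, and C5-C1 has made 35% of its change in bond order. For the two bonds to the hydrogen it finds that O8-H8 has made 19% of its change in bond order, and O6-H8 has made 18% of its change in bond order. In the carbon-carbon pair, then, breaking runs ahead of forming, where the forecaster had expected comparable stages. Across the set, on average the four forming and breaking bonds stand at 35% of their change in bond order. The two carbonyl bonds can be read in the same picture, where the calculation gives a bond order of 1.56 for C5-O6 and a bond order of 1.21 for C3-O8. On the migrating carbon and the two carbons beside it the calculation puts -0.43 e on C1, 0.43 e on C3 and 0.22 e on C5.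

Now your question about the height. A word on conventions: unless something else is named, an energy here is an electronic energy at B3LYP-D3/TZVP in the gas phase, and a barrier is counted from the reactant as the data set optimised it on its own. The energies are the RGD1 data set's own, at B3LYP-D3/TZVP; the set assigned the saddle point to this reaction with a trained classifier and reports no path followed from it at a DFT level; bond orders and charges are ours, at B3LYP-D3(BJ)/def2-SVP on the data set's geometries. The data set lists this step in the opposite direction: the side told here as the reactant is the one that it lists as the product, and the barrier told here is counted from the data set's own energies of the saddle point and of that side.

For the shift of the ethyl group the calculation gives a barrier in electronic energy at B3LYP-D3/TZVP in the gas phase (above the reactant as the data set optimised it on its own) that comes to 55.0 kcal/mol. Between the two sides it gives a reaction energy in electronic energy at B3LYP-D3/TZVP in the gas phase (between the molecules of the two sides, each as the data set optimised it on its own) that comes to -19.7 kcal/mol. For the way back it gives a reverse barrier of 74.7 kcal/mol in electronic energy at B3LYP-D3/TZVP in the gas phase (above the product as the data set optimised it on its own).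

That leaves the item-by-item comparison. On the height: the blind forecast of 45.0 kcal/mol for the barrier in electronic energy at B3LYP-D3/TZVP in the gas phase (above the reactant as the data set optimised it on its own) came out 10.0 kcal/mol too low. On the new carbon-carbon bond: the blind forecast of 2.20 Å for C5-C1 at the transition state came out 0.03 Å too short, which counts as a hit. On the hydroxyl bond: the forecast of 1.20 Å for O8-H8 came out 0.18 Å too long. On the place of the saddle point: the blind forecast that the transition state would be central does not hold: this is an early transition state.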